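How far along its path does the saddle point of this step lie, and where does that place it among the steps of its class?

At the reactant end of the path, before any bond has started to change, there is a single molecule, `CO[C@H](C)C[S@](C)=O`, and the step as drawn is `CO[C@H:5](C)[CH2:6][S@:2](C)=[O:1]>>CO[C:5](C)=[CH2:6].C[S:2][OH:1]`.

The step drawn here, read from left to right, is a sulfoxide syn elimination.

The reactant is a sulfoxide. S2 carries a methyl group, the doubly bonded oxygen O1 and the methylene carbon C6. C6 carries two hydrogens and is joined to C5. Besides C6, C5 carries three substituents: a methoxy group, a methyl group and the hydrogen H5. Both C5 and S2 are drawn as stereocentres.

The atoms that react can be read off as a chain: O1 is bonded to S2, S2 to C6, C6 to C5, and C5 to H5. The two ends of this chain, O1 and H5, are the atoms that meet. The oxygen of the methoxy group is bonded directly to C5, one of the two carbons of the new double bond, and C6, the other carbon, bears only hydrogens besides S2.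

One molecule goes in and two come out. The first product, `[CH2:6]=[C:5](C)OC`, is an enol ether: C5 keeps its methoxy and methyl groups and is now doubly bonded to C6, which has become a terminal methylene end. The second product, `C[S:2][OH:1]`, is a sulfenic acid: S2 keeps its methyl group and is singly bonded to O1, and O1 now carries the former H5.

One bond forms, H5-O1. Two bonds break, H5-C5 and C6-S2. C5-C6 rises to a double bond. The sulfur-oxygen link is drawn double in the reactant and single in the product. H5 thus moves from C5 to O1 in the same step that severs C6-S2. No bond within the methoxy group or either methyl group changes, and neither stereocentre of the reactant remains in the products as drawn.

Counted from the minimum at the reactant end of the path, the energies are electronic, at B3LYP-D3(BJ)/def2-SVP in the gas phase; how far a bond has come is measured by the share made of its change in Wiberg bond order from end to end of the path.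

27.4 kcal/mol up to the saddle point, -0.4 kcal/mol from end to end of the path.

The saddle point in numbers: H5-O1 1.28 Å (bond order 0.41), H5-C5 1.34 Å (bond order 0.46) and C6-S2 2.43 Å (bond order 0.40).

At the saddle point the three forming and breaking bonds have come 51% of their way on the mean; its class, 34 steps computed alike, has a median of 50%, with eight of ten from 49% to 52%: this step lies at the upper edge of that span, within a point of its end.

Of these steps the half with a reaction energy of +1.1 kcal/mol or under has its saddle points at a median of 50%, the other half at 51%: within a point of each other: in this class the two halves do not part; this step is of the half with the lower reaction energies.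

Beside two other classes computed alike, from the most downhill on, each with its median reaction energy and the median of how far the bonds have come at its saddle points: a 1,3-dipolar cycloaddition of a nitrile imine to an alkene, 279 steps: -56.1 kcal/mol, 23%; a 1,3-dipolar cycloaddition of a diazo compound to an alkene, 674 steps: -23.3 kcal/mol, 34%; this step's class, 34 steps: +1.1 kcal/mol, 50%.

On a next step of this step's class allow for 2 points to either side of the class's median: eight of ten or more of its steps lie within that. The def2-SVP basis is too small for the bonds of oxidised sulfur. With the geometries unchanged, a better level, ωB97M-V/def2-TZVP, gives this step a barrier of 39.7 kcal/mol and a reaction energy of +9.0 kcal/mol. In electronic energy the step is therefore uphill, not downhill. At ωB97M-V/def2-TZVP the median reaction energy for this step's class would be about +10 kcal/mol in place of +1.1 kcal/mol. At ωB97M-V/def2-TZVP the median reaction energy for the 1,3-dipolar cycloaddition of a diazo compound to an alkene would be about -31 kcal/mol in place of -23.3 kcal/mol.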